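Going by `c1ccc([C:7]#[N+:8][CH2-:2])cc1.C/[CH:5]=[CH:1]\OC(F)(F)F>>C[C@@H:5]1[CH2:2][N:8]=[C:7](c2ccccc2)[C@@H:1]1OC(F)(F)F`, no bond breaks; C7-C1 and C2-C5 form, C7-N8 drops to a double bond, and C1-C5 drops to a single bond. As drawn, from left to right, this step is a 1,3-dipolar cycloaddition of a nitrile ylide to an alkene. Partner A is `[CH2-:2][N+:8]#[C:7]c1ccccc1`, which bears C2, C7 and N8, and partner B is `C/[CH:5]=[CH:1]\OC(F)(F)F`, which bears C1 and C5.

Now the groups on the reacting atoms. C7 carries the phenyl ring, C2 is a methylene end, and N8 sits between C7 and C2. On the alkene, C1 carries the trifluoromethoxy group through its oxygen, and C5 carries a methyl group. The product ring has five members.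

Open points: how long are the two forming bonds at the saddle point, which partner gives electrons, what does it cost to bend each partner into shape, and how high is the barrier?

Start with the geometry: the optimised structure has lengths of 2.38 Å for C7-C1 and 2.50 Å for C2-C5 at the transition state. For scale, the finished ring has a C7-C1 distance of 1.53 Å at the product end of the path and a C2-C5 distance of 1.55 Å.

Bond orders are Wiberg bond orders in the IAO basis and charges are IAO charges, at B3LYP-D3(BJ)/def2-SVP. Which of the two new bonds has come further? The saddle point carries a bond order of 0.24 for C7-C1 at the transition state and a bond order of 0.24 for C2-C5. At the transition state, C2-C5 and C7-C1 are about equally far along, and on average the two forming bonds stand at 24% of their change in bond order at the transition state. On the bonds already present, the calculation has a bond order of 1.65 for C1-C5 and a bond order of 1.45 for C2-N8. Where does this point lie between the two ends of the path? The saddle point is early, and the path has a single stage.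

Next, the electrons: which way do they go? Partner A has given up 0.13 e of charge at the transition state, and partner B has taken up 0.13 e of charge at the transition state.

What follows is free energy (harmonic, 1 M) at ωB97M-V/def2-TZVP on geometries from B3LYP-D3(BJ)/def2-SVP in the gas phase, with each barrier counted from the complex of the two partners, wherever nothing else is named.

What about the two pairings of frontier orbitals? The gap from the HOMO of partner A to the LUMO of partner B at B3LYP-D3(BJ)/def2-SVP, 5.6 eV, and the gap from the HOMO of partner B to the LUMO of partner A at B3LYP-D3(BJ)/def2-SVP, 5.5 eV, are about the same.

What does the bending cost? The electronic distortion energy of partner A at B3LYP-D3(BJ)/def2-SVP in the gas phase, 11.2 kcal/mol, is larger than that of partner B, 7.0 kcal/mol. Against that cost stands an electronic interaction energy of -14.3 kcal/mol between the two distorted partners at the transition state at B3LYP-D3(BJ)/def2-SVP in the gas phase.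

How high is the climb? The step needs a barrier of 15.0 kcal/mol above the complex of the two partners, in free energy (harmonic, 1 M) at ωB97M-V/def2-TZVP//B3LYP-D3(BJ)/def2-SVP in the gas phase.

Where does it end? The path closes with a -61.9 kcal/mol reaction energy between the minima at the two ends of the path, in free energy (harmonic, 1 M) at ωB97M-V/def2-TZVP//B3LYP-D3(BJ)/def2-SVP in the gas phase.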